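How well could somebody who sees only the structures have forecast this step, `c1ccc([C:8]#[N+:1][CH2-:3])cc1.C[C:9]#[C:2]CC#N>>C[C:9]1=[C:2](CC#N)[C:8](c2ccccc2)=[N:1][CH2:3]1`?

The forecaster's first thought on seeing the structures was that the carbanionic terminus C3 would dominate the reactivity. Before we follow that thought, let us read the drawing together, slowly. Partner A is `[CH2-:3][N+:1]#[C:8]c1ccccc1`, which bears N1, C3 and C8, and partner B is `C[C:9]#[C:2]CC#N`, which bears C2 and C9. In partner A, C3 is the methylene end with the negative formal charge, N1 carries the positive formal charge, and C8 carries the phenyl group. In partner B, C2 and C9 are joined by the triple bond; C9 bears a methyl group and C2 bears the cyanomethyl group.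

As drawn, from left to right, this step is a 1,3-dipolar cycloaddition of a nitrile ylide to an alkyne.

Two bonds form, C8-C2 and C3-C9. The triple bonds C2-C9 and C8-N1 are drawn as double bonds in the product. The product as drawn holds a five-membered ring.

Now back to the forecaster, one link of its argument at a time. The forecaster pictured the dipole as a high-lying nucleophile. It reasoned that the cyano group would act on the alkyne only mildly through the saturated carbon between them. It thought the methyl on C9 would be a weak donor and would add slight resistance to the approach of C3. The forecaster assumed that the two ends of the dipole would differ only moderately. It expected C3 to lead the way as the more nucleophilic end, a premise that is probably mistaken, since in a nitrile ylide of this kind that end is usually the nitrile carbon, C8. At the transition state it expected C3-C9 to be noticeably shorter than C8-C2.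

The forecaster argued that forming two sigma bonds should be strongly exothermic. It concluded that the saddle point should come early with both new bonds still long. It judged that a reactive ylide and a weakly activated alkyne should meet a low but non-negligible barrier.

Those are the expectations on the table. Let us turn to the calculation now, and take the geometry of the saddle point before any energy.

The optimised structure has C8-C2 at 2.45 Å at the transition state. The forecast of 2.55 Å for C8-C2 proved 0.10 Å too long, which counts as a hit. The other new bond appears as C3-C9 at 2.46 Å. The forecast of 2.30 Å for C3-C9 proved 0.16 Å too short. Set side by side, C8-C2 at the transition state, 2.45 Å, and C3-C9, 2.46 Å, are about the same. As a yardstick for these lengths, the path closes with C8-C2 at 1.49 Å at the product end of the path and C3-C9 at 1.50 Å.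

Lengths are one measure, and bond orders are another. Here is what the terms mean: by bond order is meant the Wiberg bond order in the IAO basis, by charge the IAO charge, at B3LYP-D3(BJ)/def2-SVP. The saddle point has a bond order of 0.20 for C8-C2 at the transition state and a bond order of 0.21 for C3-C9. The bonds of the old framework appear with a bond order of 2.57 for C2-C9 and a bond order of 1.47 for C3-N1. C8-C2 has covered 19% of the way to its product bond order, and C3-C9 has covered 20% of the way to its product bond order. At the transition state, C3-C9 and C8-C2 are about equally far along, and the step has a synchronicity of 0.95 at the transition state. The path has a single stage. The two forming bonds have made 20% of their change in bond order on average at the transition state. The blind forecast that the transition state would be early holds: the saddle point is early.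

Next, look at the electrons. The frontier orbitals of one molecule lie at the HOMO of partner A at -5.4 eV at B3LYP-D3(BJ)/def2-SVP and the LUMO of partner A at -1.6 eV at B3LYP-D3(BJ)/def2-SVP. Beside them stand the HOMO of partner B at -7.5 eV at B3LYP-D3(BJ)/def2-SVP and the LUMO of partner B at 0.3 eV at B3LYP-D3(BJ)/def2-SVP. The gap from the HOMO of partner A to the LUMO of partner B at B3LYP-D3(BJ)/def2-SVP, 5.8 eV, and the gap from the HOMO of partner B to the LUMO of partner A at B3LYP-D3(BJ)/def2-SVP, 5.9 eV, are about the same. What passes between the molecules on the way to the saddle point? Partner A has given up 0.12 e of charge at the transition state, and partner B has taken up 0.12 e of charge at the transition state. The reacting carbons deserve a look as well. The calculation has -0.30 e on C3 at the reactant end of the path, and then -0.24 e on C3 at the transition state. At the other end of the dipole it has -0.07 e on C8 at the reactant end of the path, and then 0.04 e on C8 at the transition state.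

Energies enter here. Energies are given in electronic energy at ωB97M-V/def2-TZVP//B3LYP-D3(BJ)/def2-SVP in the gas phase and a barrier is counted from the separated molecules, unless something else is named. The step as a whole comes to a -95.9 kcal/mol reaction energy between the separate, relaxed molecules of the two sides, in electronic energy at ωB97M-V/def2-TZVP//B3LYP-D3(BJ)/def2-SVP in the gas phase.

To reach the saddle point, both molecules must change shape, and that has a price. The electronic distortion energy of partner A at B3LYP-D3(BJ)/def2-SVP in the gas phase, 10.6 kcal/mol, and that of partner B, 9.8 kcal/mol, are about the same. The 10.6 kcal/mol of electronic energy to distort partner A, the 9.8 kcal/mol of electronic energy to distort partner B and the electronic interaction energy of -15.3 kcal/mol between them add up to the barrier of 5.1 kcal/mol in electronic energy above the separated molecules at B3LYP-D3(BJ)/def2-SVP in the gas phase.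

Last comes the height of the climb, where the calculation arrives at an 8.4 kcal/mol barrier above the separated molecules, in electronic energy at ωB97M-V/def2-TZVP//B3LYP-D3(BJ)/def2-SVP in the gas phase. The blind forecast of 10.0 kcal/mol for the barrier in electronic energy above the separated molecules at ωB97M-V/def2-TZVP//B3LYP-D3(BJ)/def2-SVP in the gas phase proved 1.6 kcal/mol too high, which counts as a hit.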